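`CC(C)O[C@H:7]1[CH:3]=[CH:9][CH2:8][S:5]1(=O)=O`

C7-S5 and C8-S5 are the two bonds that have to break in `CC(C)O[C@H:7]1[CH:3]=[CH:9][CH2:8][S:5]1(=O)=O>>CC(C)O/[CH:7]=[CH:3]\[CH:9]=[CH2:8].O=[S:5]=O`. As drawn, from left to right, this step is a cheletropic loss of sulfur dioxide from a 3-sulfolene to a diene. The reactant is a five-membered cyclic sulfone with one double bond in the ring and an isopropoxy group on the ring. S5 stands in the ring between C7 and C8 and bears two oxygens. C7 holds the isopropoxy oxygen and one hydrogen, and it is a stereocentre as drawn. C8 is a methylene carbon. C3 and C9 each hold one hydrogen and share the ring double bond. The product side has two separate molecules. One is sulfur dioxide, made up of S5 and its two oxygens. The other is an open-chain diene with the carbon chain C7, C3, C9, C8 and the isopropoxy group on C7. No pair of atoms is newly joined on this side. C7-C3 rises to a double bond, C9-C8 rises to a double bond, and C3-C9 drops to a single bond. The stereocentre at C7 is gone, and the C7-C3 double bond is drawn with the isopropoxy oxygen and C9 on the same side. C8 is now a methylene end. Both levels are run on one set of geometries, from B3LYP-D3(BJ)/def2-SVP; the energies are electronic, in the gas phase; each reaction energy is taken between the separate, relaxed molecules of the two sides. The reaction energy of this step is 3.2 kcal/mol at B3LYP-D3(BJ)/def2-SVP, 11.2 kcal/mol at ωB97M-V/def2-TZVP; the shift is +8.0 kcal/mol. Over 493 counted steps of this class, the median shift is +8.8 kcal/mol and eight of ten fall between +7.6 kcal/mol and +10.1 kcal/mol; this step is among those counted and lies inside that span. As to a further step of the class, its reaction energy at B3LYP-D3(BJ)/def2-SVP plus 8.8 kcal/mol stands for the one at ωB97M-V/def2-TZVP, allowing 1.3 kcal/mol, as far as that span reaches from the median; that margin is on the change of level alone. This step by the rule: 3.2 kcal/mol plus 8.8 kcal/mol comes to 12.0 kcal/mol; at ωB97M-V/def2-TZVP the calculation gives 11.2 kcal/mol, a gap of 0.8 kcal/mol, inside the margin.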